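`O=c1o[cH:3][cH:6][cH:2][cH:4]1.C/[CH:1]=[CH:5]\Cl`

Which bonds have to be made and which broken: C4-C1, C3-C5, anything besides? You read that from the reaction as drawn, `O=c1o[cH:3][cH:6][cH:2][cH:4]1.C/[CH:1]=[CH:5]\Cl>>C[C@@H:1]1[C@H:4]2C(=O)O[C@H:3]([CH:6]=[CH:2]2)[C@@H:5]1Cl`. The step drawn here, read from left to right, is a Diels-Alder reaction of a 2-pyrone with an alkene.

Start with the two partners. The pyrone is a six-membered ring of five carbons and one oxygen, with a carbonyl group beside that oxygen; C3, C6, C2 and C4 are its other four carbons. The alkene is a chlorinated propene whose double bond joins C1 and C5. What is new on the product side? C4-C1 forms and C3-C5 forms, two new bonds, and no bond breaks outright. C1-C5 drops to a single bond. In the ring, C4-C2 and C6-C3 each drop to a single bond, and C2-C6 rises to a double bond. And the product? It is a bicyclic lactone with C3 and C4 as bridgeheads, joined by three bridges of two atoms each: the ester unit, the pair C6 and C2, and the pair C5 and C1. What sits at the reacting atoms? C3 bears the ring oxygen, C4 the carbonyl carbon, C1 a methyl group and C5 a chlorine.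

Only the level of the energy changes: the geometries are those of B3LYP-D3(BJ)/def2-SVP; electronic energies in the gas phase are used throughout; each reaction energy is taken between the separate, relaxed molecules of the two sides. This step's reaction energy reads -24.0 kcal/mol at B3LYP-D3(BJ)/def2-SVP and -17.4 kcal/mol at B3LYP-D3(BJ)/def2-TZVP, a shift of +6.6 kcal/mol. In this class, with 317 steps counted, the shift has its median at +7.0 kcal/mol; +6.2 kcal/mol to +8.4 kcal/mol holds eight of ten; among those counted, this step lies inside that span. As to a further step of the class, add 7.0 kcal/mol to the value at B3LYP-D3(BJ)/def2-SVP, and the result estimates its reaction energy at B3LYP-D3(BJ)/def2-TZVP, allowing 1.4 kcal/mol, that span's farthest reach from its median; it is the shift's spread that the margin measures: how near either level comes to the true value is another matter. Applied to this step, the rule turns -24.0 kcal/mol into -17.0 kcal/mol (plus 7.0 kcal/mol), where B3LYP-D3(BJ)/def2-TZVP gives -17.4 kcal/mol; the difference, 0.4 kcal/mol, is inside the margin. On the same geometries the more reliable ωB97M-V/def2-TZVP gives this step a reaction energy of -28.8 kcal/mol.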